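The reactant `C[CH2:4][C:9](=O)[C@H:6](C)[CH:1]=O` carries two carbonyl groups on one carbon. C6 bears a methyl group, the aldehyde carbon C1 and the ketone carbon C9. On the other side of C9 sits C4, the methylene carbon of an ethyl group. The products are `CC=C=O` and `CCC=O`.

Which bonds must change to get there? C4-C9 breaks and C6-C1 breaks, while C4-C1 forms. In the drawn structures C6-C9 rises to a double bond. The four reacting atoms C4, C9, C6 and C1 make up a ring of four atoms at the transition state.

What would one expect from the structures alone? The forecaster reasoned that an alkyl carbon shifting across a four-membered arrangement is orbitally unfavourable, so that the barrier should be large. It reasoned that a primary alkyl carbon should be a poor migrating group, and that stretching two carbon-carbon bonds at once would be costly. The forecaster thought that the methyl group on C6 and the carbonyl oxygens should help somewhat.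

On the sequence, the forecaster argued that C6-C1 lies between two carbonyl groups and should lengthen at the outset. The ethyl carbon was expected to move from C9 to C1 only afterwards, with C4-C1 forming in the further part of the path. The forecaster pictured a single transition state that should lie midway in the geometric change, on a path that would split into two recognisable stages.

Two conventions come before the numbers. For the energies, what follows is electronic energy at B3LYP-D3(BJ)/def2-SVP in the gas phase wherever nothing else is named, with each barrier counted from the minimum at the reactant end of the path. For the bonds, by bond order is meant the Wiberg bond order in the IAO basis.

Where do the four carbons stand partway up the climb? The thing to look at is the ethyl carbon C4 and its two partners, C9 and C1. In the calculation, at 26% of the stretch of the path in which the bonds change the electronic energy at B3LYP-D3(BJ)/def2-SVP in the gas phase is 61.1 kcal/mol above the minimum at the reactant end of the path, with C4-C1 at 2.21 Å (bond order 0.13), C6-C1 at 1.61 Å (0.84), C4-C9 at 1.98 Å (0.66).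

Next comes the top of the path, where the same three bonds are to be read again. There, at 51% of that stretch the energy is 85.2 kcal/mol, with C4-C1 at 1.92 Å (bond order 0.55), C6-C1 at 1.75 Å (0.62), C4-C9 at 2.22 Å (0.25).

How high is the top? The optimised saddle point corresponds to a barrier of 85.2 kcal/mol in electronic energy above the minimum at the reactant end of the path at B3LYP-D3(BJ)/def2-SVP in the gas phase. A single-point energy on the same geometry yields a barrier of 86.8 kcal/mol in electronic energy above the minimum at the reactant end of the path at ωB97M-V/def2-TZVP//B3LYP-D3(BJ)/def2-SVP in the gas phase. On the height, the blind forecast of 62.0 kcal/mol for the barrier in electronic energy above the minimum at the reactant end of the path at B3LYP-D3(BJ)/def2-SVP in the gas phase lies 23.2 kcal/mol under the calculated value.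

Where on the path does the transition state lie? The blind forecast that the transition state would be central holds: judged by how far the bond changes have come, the transition state is central.

Do the two breaking bonds change one after the other? The computed bond orders show that along the path C4-C9 changes before C6-C1. The guess that the ethyl carbon would leave C9 only after C6-C1 had lengthened does not hold.

What of the breaking bond at C6 against the forming bond at C4? Regarding this pair, the blind forecast that C6-C1 would change before C4-C1 along the path has the numbers leaning against it: the bond orders show the two about equally advanced partway up the climb and put C4-C1 ahead at the top, though not by enough on every measure for a firm call.

One question on the course of the path remains. As to its shape, the forecast that the path would run in two stages does not hold: the path runs in one stage.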